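In the reaction `FC(F)(F)[C:4]1=[C:1](C(F)(F)F)[C@@:6]2(c3ccc(Br)cc3)O[C@@H:7]1[CH:2]=[CH:9]2>>FC(F)(F)[C:4]#[C:1]C(F)(F)F.Brc1ccc(-[c:6]2o[cH:7][cH:2][cH:9]2)cc1`, a trifluoromethyl group sits on C1 and another on C4, a para-bromophenyl group sits on C6, and C7 bears one hydrogen. The step drawn here, read from left to right, is a retro-Diels-Alder loss of an alkyne from a 7-oxanorbornadiene to a furan.

The reactant is one bicyclic molecule: a six-membered carbocycle spanned by a bridge of a single oxygen atom. The oxygen links the two bridgehead carbons, C6 and C7, and each bridgehead is joined to both alkene units of the carbocycle. C1 and C4 share the double bond that carries the two trifluoromethyl groups, with C1 attached to C6 and C4 attached to C7. Neither C1 nor C4 bears a hydrogen. C2 and C9 share the other double bond, which carries one hydrogen on each carbon, with C9 attached to C6 and C2 attached to C7. The two bridgeheads differ as drawn: C6 holds the aryl group where C7 holds hydrogen.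

Two bonds break, C6-C1 and C7-C4, and no new bond forms between atoms that were apart. C4-C1 rises to a triple bond, C6-C9 rises to a double bond, C2-C7 rises to a double bond, and C9-C2 drops to a single bond. The one molecule becomes two. New in the products are an alkyne with a trifluoromethyl group at each end and a furan, in which C6 bears the para-bromophenyl group and C7 bears its hydrogen, both next to the ring oxygen.

Counted from the reactant at its lowest located minimum: electronic energies, gas phase, geometries from B3LYP-D3(BJ)/def2-SVP throughout. The barrier of this step: 28.4 kcal/mol at B3LYP-D3(BJ)/def2-SVP; 26.1 kcal/mol at B3LYP-D3(BJ)/def2-TZVP; the move, -2.3 kcal/mol. Its class, 153 steps computed alike, has a median of -1.6 kcal/mol for that change, with eight of ten from -2.4 kcal/mol to -1.2 kcal/mol: this step lies inside that span. The barrier at B3LYP-D3(BJ)/def2-SVP with the class's median added came within 0.8 kcal/mol of the barrier at B3LYP-D3(BJ)/def2-TZVP in eight of ten or more of these steps: allow for as much on a next step of the class. For this step the sum is 26.8 kcal/mol and the barrier at B3LYP-D3(BJ)/def2-TZVP 26.1 kcal/mol: 0.7 kcal/mol apart, within the allowance. B3LYP-D3(BJ)/def2-TZVP puts this step's barrier too low: on the same geometries ωB97M-V/def2-TZVP gives 35.6 kcal/mol.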